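Let us start with what sits on the reacting atoms in `C1CCC([C@H:9]2[N:2]=[CH:8][CH2:1]2)C1>>C1CCC(/[CH:9]=[N:2]\[CH:8]=[CH2:1])C1`. C9 carries a hydrogen and a cyclopentyl group, and it is bonded to N2 and to C1. C8 carries one hydrogen and is joined to N2 by a double bond. C1 is a methylene end that links C8 and C9. The reactant as drawn is a four-membered ring with a five-membered carbocycle attached to it. Reading across the arrow, C1-C9 breaks, N2-C9 rises to a double bond, C1-C8 rises to a double bond, and C8-N2 drops to a single bond. On the right we have an open chain with the nitrogen between two carbons. The step drawn here, read from left to right, is a four-electron ring opening of a 1-azetine.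

We have three questions for the board. How high is the saddle point above the reactant? What becomes of that height as we move from one kind of energy to the next? And from which point do we start counting? Let us fix a convention before any number goes up. Energies are given in electronic energy at ωB97M-V/def2-TZVP//B3LYP-D3(BJ)/def2-SVP in the gas phase, unless something else is named, and a barrier is counted from the reactant at its lowest located minimum.

With that settled, the saddle point sits at a barrier of 39.8 kcal/mol in electronic energy above the reactant at its lowest located minimum at ωB97M-V/def2-TZVP//B3LYP-D3(BJ)/def2-SVP in the gas phase. Now we walk through the kinds of energy, one at a time. Zero-point energy comes next, and going from electronic energy to electronic energy with zero-point energy at B3LYP-D3(BJ)/def2-SVP in the gas phase lowers the barrier, counted from the reactant at its lowest located minimum, by 1.9 kcal/mol. This kind of energy places the saddle point at a barrier of 37.9 kcal/mol in electronic energy with zero-point energy above the reactant at its lowest located minimum at ωB97M-V/def2-TZVP//B3LYP-D3(BJ)/def2-SVP in the gas phase. Enthalpy brings us to a barrier of 37.9 kcal/mol in enthalpy above the reactant at its lowest located minimum at ωB97M-V/def2-TZVP//B3LYP-D3(BJ)/def2-SVP in the gas phase. Free energy comes after that, where going from electronic energy to free energy (harmonic, 1 atm) at B3LYP-D3(BJ)/def2-SVP in the gas phase lowers the barrier, counted from the reactant at its lowest located minimum, by 2.3 kcal/mol. The board now carries a barrier of 37.5 kcal/mol in free energy (harmonic, 1 atm) above the reactant at its lowest located minimum at ωB97M-V/def2-TZVP//B3LYP-D3(BJ)/def2-SVP in the gas phase. Treating the low modes differently gives a barrier of 37.7 kcal/mol in free energy (low modes after Grimme, 1 atm) above the reactant at its lowest located minimum at ωB97M-V/def2-TZVP//B3LYP-D3(BJ)/def2-SVP in the gas phase.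

A standard state is the reference pressure or concentration that every species is taken to have when its free energy is quoted. The other standard state gives a barrier of 37.5 kcal/mol in free energy (harmonic, 1 M) above the reactant at its lowest located minimum at ωB97M-V/def2-TZVP//B3LYP-D3(BJ)/def2-SVP in the gas phase. With the low-mode treatment, we write a barrier of 37.7 kcal/mol in free energy (low modes after Grimme, 1 M) above the reactant at its lowest located minimum at ωB97M-V/def2-TZVP//B3LYP-D3(BJ)/def2-SVP in the gas phase.

Every barrier up to here shares one zero. A second starting point is the reactant end of the path itself, which carries a barrier of 39.7 kcal/mol in electronic energy above the minimum at the reactant end of the path at ωB97M-V/def2-TZVP//B3LYP-D3(BJ)/def2-SVP in the gas phase.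

Where does the step lead? The step shows a reaction energy of -6.7 kcal/mol in electronic energy between the minima at the two ends of the path at B3LYP-D3(BJ)/def2-SVP in the gas phase. The step has a reaction energy of -2.2 kcal/mol in electronic energy between the minima at the two ends of the path at ωB97M-V/def2-TZVP//B3LYP-D3(BJ)/def2-SVP in the gas phase.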